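In `CC[N+:2](=[CH2:8])[C-:7](C#N)[C:4](COC(C)=O)=[O:1]>>CC[N:2]1[CH2:8][O:1][C:4](COC(C)=O)=[C:7]1C#N` the one bond to make is C8-O1, and no bond is drawn as breaking. C8 is the methylene end on N2, and O1 is the carbonyl oxygen on C4. C4-O1 drops to a single bond, N2-C8 drops to a single bond, and C7-C4 rises to a double bond. The ethyl group stays on N2, the cyano group stays on C7, and the side chain with the ester group stays on C4. On the left N2 carries a formal plus charge and C7 a formal minus charge; the right side carries no formal charges. The product `CCN1COC(COC(C)=O)=C1C#N` holds a five-membered ring. The step drawn here, read from left to right, is a ring closure of an acyl azomethine ylide to a 4-oxazoline.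

What is the barrier of this closure? How high is it, what becomes of that figure when the kind of energy changes, and how does it move when the same structures go to other levels?

Energies are given in electronic energy at ωB97M-V/def2-TZVP//B3LYP-D3(BJ)/def2-SVP in the gas phase and a barrier is counted from the reactant at its lowest located minimum, unless something else is named. In the calculation, the closure has a barrier of 4.9 kcal/mol above the reactant at its lowest located minimum, in electronic energy at ωB97M-V/def2-TZVP//B3LYP-D3(BJ)/def2-SVP in the gas phase.

Now the kinds of energy, one at a time, starting from that bare electronic figure. Zero-point energy is the vibrational energy that a molecule keeps even in its lowest vibrational state. With that term in, the closure shows a barrier of 5.0 kcal/mol above the reactant at its lowest located minimum, in electronic energy with zero-point energy at ωB97M-V/def2-TZVP//B3LYP-D3(BJ)/def2-SVP in the gas phase. As a shift, going from electronic energy to electronic energy with zero-point energy at B3LYP-D3(BJ)/def2-SVP in the gas phase moves the barrier, counted from the reactant at its lowest located minimum, by 0.1 kcal/mol: the two values count as about the same.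

Enthalpy is next, and the closure shows a barrier of 4.4 kcal/mol above the reactant at its lowest located minimum, in enthalpy at ωB97M-V/def2-TZVP//B3LYP-D3(BJ)/def2-SVP in the gas phase. For the shift, going from electronic energy to enthalpy at B3LYP-D3(BJ)/def2-SVP in the gas phase moves the barrier, counted from the reactant at its lowest located minimum, by 0.5 kcal/mol: the two values count as about the same.

Then free energy, with plain harmonic modes: the closure has a barrier of 6.5 kcal/mol above the reactant at its lowest located minimum, in free energy (harmonic, 1 atm) at ωB97M-V/def2-TZVP//B3LYP-D3(BJ)/def2-SVP in the gas phase. Its shift is a clause worth keeping too: going from electronic energy to free energy (harmonic, 1 atm) at B3LYP-D3(BJ)/def2-SVP in the gas phase raises the barrier, counted from the reactant at its lowest located minimum, by 1.6 kcal/mol.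

The treatment of low modes comes next, and here the closure has a barrier of 5.8 kcal/mol above the reactant at its lowest located minimum, in free energy (low modes after Grimme, 1 atm) at ωB97M-V/def2-TZVP//B3LYP-D3(BJ)/def2-SVP in the gas phase. For the shift, going from electronic energy to free energy (low modes after Grimme, 1 atm) at B3LYP-D3(BJ)/def2-SVP in the gas phase moves the barrier, counted from the reactant at its lowest located minimum, by 0.9 kcal/mol: the two values count as about the same.

The standard state is the last term. Harmonic modes give a barrier of 6.5 kcal/mol above the reactant at its lowest located minimum, in free energy (harmonic, 1 M) at ωB97M-V/def2-TZVP//B3LYP-D3(BJ)/def2-SVP in the gas phase. Low modes after Grimme give a barrier of 5.8 kcal/mol above the reactant at its lowest located minimum, in free energy (low modes after Grimme, 1 M) at ωB97M-V/def2-TZVP//B3LYP-D3(BJ)/def2-SVP in the gas phase. As shifts, going from electronic energy to free energy (harmonic, 1 M) at B3LYP-D3(BJ)/def2-SVP in the gas phase raises the barrier, counted from the reactant at its lowest located minimum, by 1.6 kcal/mol, and going from electronic energy to free energy (low modes after Grimme, 1 M) at B3LYP-D3(BJ)/def2-SVP in the gas phase moves the barrier, counted from the reactant at its lowest located minimum, by 0.9 kcal/mol: the two values count as about the same.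

Now the level of theory, back with bare electronic energy. One set of structures, the saddle point and the minima on both sides as optimised at B3LYP-D3(BJ)/def2-SVP, gives a barrier in electronic energy above the reactant at its lowest located minimum in the gas phase of 6.3 kcal/mol at B3LYP-D3(BJ)/def2-SVP, 6.9 kcal/mol at B3LYP-D3(BJ)/def2-TZVP, 5.1 kcal/mol at PBE0-D3(BJ)/def2-SVP and 4.9 kcal/mol at ωB97M-V/def2-TZVP. Taking the basis set alone, from B3LYP-D3(BJ)/def2-SVP to B3LYP-D3(BJ)/def2-TZVP//B3LYP-D3(BJ)/def2-SVP the barrier, counted from the reactant at its lowest located minimum, moves by 0.6 kcal/mol: the two values count as about the same; both barriers are in electronic energy in the gas phase. Taking the functional alone, from B3LYP-D3(BJ)/def2-SVP to PBE0-D3(BJ)/def2-SVP//B3LYP-D3(BJ)/def2-SVP the barrier, counted from the reactant at its lowest located minimum, falls by 1.2 kcal/mol; both barriers are in electronic energy in the gas phase.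

Last, where the closure leads. The step has a -3.7 kcal/mol reaction energy between the minima at the two ends of the path, in electronic energy at B3LYP-D3(BJ)/def2-SVP in the gas phase. The step also has a -9.5 kcal/mol reaction energy between the minima at the two ends of the path, in electronic energy at ωB97M-V/def2-TZVP//B3LYP-D3(BJ)/def2-SVP in the gas phase.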